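Question: how does `[CH3:5][C:9](N)(N)[NH:4]O` give up methane, how high is the barrier, and what does the transition state look like?

On seeing the structures, the forecaster thought of an elimination in which everything happens in one ring of reacting atoms. The drawn structures set the frame. C9 carries two amino groups, the methyl carbon C5 and the nitrogen N4. N4 in turn carries a hydroxyl group and H4. On the way to `N[C:9](N)=[N:4]O` and `[CH4:5]`, C9-C5 breaks, N4-H4 breaks and C5-H4 forms. C9-N4 rises to a double bond. The reacting atoms C9, C5, H4 and N4 form a ring of four atoms at the transition state.

The forecaster reasoned that such a four-centre loss of an alkane should be costly in itself. It thought that the hydrogen would have to travel between two poorly aligned centres, that the carbon-carbon single bond to be broken should be strong, and that the methyl carbon could not stabilise any partial charge. The forecaster argued that the two amino groups on C9 would push electron density toward the forming double bond and would steady positive character at C9 as the methyl group leaves. It reasoned that the bond from nitrogen to hydrogen should be comparatively weak and polar, so that the hydrogen would move with some protic character. The forecaster concluded that these helps would bring the barrier below that of a bare alkane elimination while it would stay high. For the geometry, the forecaster expected a considerably stretched bond between C9 and C5 and a clearly stretched bond between N4 and H4. The forecaster judged that advanced bond breaking would push the saddle point one way and that a strongly energy-releasing step would pull it toward the reactant side, so a central transition state was expected.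

Now the calculated geometry. The methyl carbon starts with a C9-C5 distance of 1.53 Å at the reactant end of the path, and the optimised saddle point has a C9-C5 distance of 2.58 Å at the transition state. On this separation, the forecast of 2.15 Å for C9-C5 was 0.43 Å too short. The hydrogen to be handed over begins with an N4-H4 distance of 1.02 Å at the reactant end of the path and stands at the saddle point with an N4-H4 distance of 1.09 Å at the transition state. The forecast of 1.35 Å for N4-H4 was 0.26 Å too long. The partner bond to carbon shows a C5-H4 distance of 1.88 Å.

How far has each bond come? A convention is needed at this point: bond orders are Wiberg bond orders in the IAO basis and charges are IAO charges, at B3LYP-D3(BJ)/def2-SVP. In these terms C9-C5 has covered 85% of the way to its product bond order at the transition state, while N4-H4 has covered 29% of the way to its product bond order. For the bond to be made, C5-H4 has covered 20% of the way to its product bond order. The methyl carbon is found as C5 with a charge of -0.40 e at the reactant end of the path and as C5 with a charge of -0.88 e at the transition state. Over all three bonds, the three forming and breaking bonds have made 45% of their change in bond order on average. Regarding the place of the saddle point on the path, the blind forecast that the transition state would be central holds: this is a central transition state.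

The height remains. For the energies, unless something else is named, an energy here is an electronic energy at ωB97M-V/def2-TZVP on geometries from B3LYP-D3(BJ)/def2-SVP in the gas phase, and a barrier is counted from the minimum at the reactant end of the path. Across the functionals, the barrier in electronic energy above the minimum at the reactant end of the path in the gas phase, always with the saddle point and the minima on both sides as optimised at B3LYP-D3(BJ)/def2-SVP, comes to 72.8 kcal/mol at B3LYP-D3(BJ)/def2-SVP, 78.9 kcal/mol at M06-2X/def2-TZVP and 76.6 kcal/mol at ωB97M-V/def2-TZVP. Against that last value, the blind forecast of 55.0 kcal/mol for the barrier in electronic energy above the minimum at the reactant end of the path at ωB97M-V/def2-TZVP//B3LYP-D3(BJ)/def2-SVP in the gas phase was 21.6 kcal/mol too low.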